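Two bonds have to be made in `N#C[c:7]1[cH:5][cH:6]o[cH:2]1.N/C(=[O+]\[B-](Cl)(Cl)Cl)[CH:9]=[CH2:3]>>N#C[C:7]1=[CH:5][C@@H:6]2O[C@H:2]1[C@H:9](/C(N)=[O+]/[B-](Cl)(Cl)Cl)[CH2:3]2`: C6-C3 and C2-C9. None has to be broken outright; what changes elsewhere is the order of four bonds that stay in place. Take the furan `N#C[c:7]1[cH:5][cH:6]o[cH:2]1` as drawn, with its two ring double bonds, C7-C2 and C6-C5, and the single bond C5-C7 between them. C2 and C6 are the two ring carbons that flank the oxygen, and those are the carbons that take on the new bonds. C7 carries the cyano group and stands right next to C2, while C2, C5 and C6 each carry one hydrogen, so the two ends of the furan differ.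

The partner `[CH2:3]=[CH:9]/C(N)=[O+]/[B-](Cl)(Cl)Cl` is an acrylamide whose carbonyl oxygen is bound to a boron with three chlorines. As drawn, that oxygen carries a formal plus charge and the boron a formal minus charge. Its alkene is C3-C9: C3 is the bare methylene end, and C9 carries the amide carbon. The pairing in this step puts the carbon with the amide group onto the furan carbon beside the cyano group, and the methylene end onto the far end of the furan.

The product is `N#C[C:7]1=[CH:5][C@H:6]2[CH2:3][C@@H:9](/C(N)=[O+]/[B-](Cl)(Cl)Cl)[C@@H:2]1O2`, a bicycle. C2, C7, C5, C6, C3 and C9 make a six-membered ring, and the oxygen bridges C2 and C6. C2, C6 and C9 are stereocentres in this structure, and C7 still carries the cyano group. The saddle point for this step is endo, with the amide carbonyl s-cis to the reacting alkene and with boron anti, and at that point the reacting atoms form a ring of six atoms. How high is the climb to it?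

Energies are electronic, at B3LYP-D3(BJ)/def2-SVP; the barrier is counted from the complex of the two partners; each number in a solvent rests on single points at the gas-phase geometries and is set against the gas phase; 0.5 kcal/mol or less counts as about the same. The calculation gives the step a barrier of 23.1 kcal/mol in the gas phase. In the conductor-like model acetonitrile lowers the barrier by 6.0 kcal/mol and toluene lowers it by 3.1 kcal/mol. In SMD acetonitrile lowers the barrier by 6.8 kcal/mol and toluene lowers it by 3.3 kcal/mol. The two continuum models part most for acetonitrile: SMD gives a barrier 0.8 kcal/mol lower than the conductor-like model. Charges are IAO charges. The labelled atoms are the four furan carbons C2, C5, C6 and C7 and the two alkene carbons C3 and C9: C6-C3 and C2-C9 form, C5-C7 rises to a double bond, and C6-C5, C7-C2 and C3-C9 each drop to a single bond. At the transition state the labelled atoms bear about as much charge, signs aside, as at the reactant end of the path. Of every 100 steps computed alike whose labelled atoms bear about as much charge, signs aside, at the transition state, acetonitrile in the conductor-like model lowers the barrier in 51, leaves it about the same in 33 and raises it in 16: this step is one of the 51 with the lower barrier; in SMD acetonitrile lowers this step's barrier.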